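In `C[C:3](N)=[CH2:9].C/[N:4]=[CH:5]/N>>C[N:4]1[C:3](C)(N)[CH2:9][CH:5]1N` the bonds to be made are C5-C9 and N4-C3, and C3-C9 and C5-N4 each drop to a single bond. The class of this step gathers steps that start from two molecules, drawn from a public data set and recomputed alike, in each of which, as here, a carbon-carbon bond forms, a carbon-nitrogen bond forms, a carbon-carbon double bond becomes a single bond and a carbon-nitrogen double bond becomes a single bond. The sorting looks at the changing bonds and at which of them share an atom, at nothing beyond in the molecules; the members hold up to 10 non-hydrogen atoms. One molecule, `[CH2:9]=[C:3](C)N`, is an enamine: C3 carries a methyl group and an amino group, and its double bond runs to C9, a terminal methylene carbon with two hydrogens. The other, `C/[N:4]=[CH:5]/N`, is a formamidine: its double bond joins N4 to C5, N4 carries a methyl group, C5 carries an amino group and one hydrogen, and the drawing places these two groups on opposite sides of the double bond. The new bonds pair the two double bonds head to tail: the methylene carbon C9 attaches to the amidine carbon C5, and the substituted carbon C3 attaches to the methylated nitrogen N4. At the saddle point C3, C9, C5 and N4 form a ring of four atoms. The product, `C[N:4]1[CH:5](N)[CH2:9][C:3]1(C)N`, is an azetidine: the new saturated ring carries N4 with its methyl group, C3 with a methyl and an amino group, C5 with an amino group and one hydrogen, and C9 as a methylene between C3 and C5. Electronic energies in the gas phase, barriers from the separated molecules; both levels on geometries from B3LYP-D3(BJ)/def2-SVP. The barrier of this step: 56.6 kcal/mol at B3LYP/def2-SVP; 48.9 kcal/mol at B3LYP-D3(BJ)/def2-SVP; the move, -7.7 kcal/mol. The 85 steps of its class computed alike show -7.2 kcal/mol in the median for that change, eight of ten between -8.4 kcal/mol and -5.9 kcal/mol: this step lies inside that span. For a next step computed alike expect the barrier at B3LYP-D3(BJ)/def2-SVP within 1.3 kcal/mol of its barrier at B3LYP/def2-SVP plus the class's median: it held in eight of ten or more of these steps. This step's own barriers, 56.6 kcal/mol at B3LYP/def2-SVP and 48.9 kcal/mol at B3LYP-D3(BJ)/def2-SVP, differ by 7.7 kcal/mol; with the median added the sum reads 49.4 kcal/mol and misses by 0.5 kcal/mol: within the allowance. This step is one of the 85 steps counted.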